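`CS[C:1](=[S:4])[O:8][CH2:6][CH2:9]CC#N>>CS[C:1]([SH:4])=[O:8].N#CC[CH:9]=[CH2:6]`

`CS[C:1](=[S:4])[O:8][CH2:6][CH2:9]c1cccc(Cl)c1>>CS[C:1]([SH:4])=[O:8].Clc1cccc([CH:9]=[CH2:6])c1`

Each of the two reactions drawn here, read from left to right, is a Chugaev elimination.

Same core in the cyanomethyl member and the 3-chlorophenyl member: a xanthate ester. C1 is the thiocarbonyl carbon, double-bonded to S4, single-bonded to O8, and carrying a methylthio group. O8 links to the methylene carbon C6, and C6 is bonded to C9, which carries H9. The bond changes are the same in both: H9-S4 forms, H9-C9 breaks, C6-O8 breaks. C9-C6 rises to a double bond, O8-C1 rises to a double bond, and C1-S4 drops to a single bond. At the transition state the reacting atoms H9, S4, C1, O8, C6 and C9 form a ring of six atoms.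

The one change is the group on C9, and C9 is itself a reacting atom: it loses H9 and ends up in the new double bond. In the cyanomethyl member a methylene stands between C9 and the cyano group. In the 3-chlorophenyl member a benzene ring is bonded directly to C9, with chlorine meta to that bond.

Products: both members give the same thiol, with C1 now a carbonyl carbon bearing the methylthio group and S4, and S4 holding the former H9. The other product is a terminal alkene, C6 double-bonded to C9, with the varied group still on C9.

No structure is optimised anew for the other kind of energy: geometries and harmonic frequencies are those of B3LYP-D3(BJ)/def2-SVP; at 1.0 kcal/mol or less a gap counts as too close to call; the level and the medium stay the same throughout: B3LYP-D3(BJ)/def2-SVP, in the gas phase; the zero of both barriers is the reactant at its lowest located minimum; a free energy here means 298.15 K and an ideal gas at 1 atm for every molecule.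

The barriers in electronic energy are 41.0 kcal/mol for the cyanomethyl member and 38.6 kcal/mol for the 3-chlorophenyl member: the 3-chlorophenyl member has the lower barrier, by 2.4 kcal/mol.

In free energy one finds a barrier of 35.1 kcal/mol for the cyanomethyl member and of 33.6 kcal/mol for the 3-chlorophenyl member; the 3-chlorophenyl member's is the lower by 1.5 kcal/mol.

The cyanomethyl member's barrier moves by -5.9 kcal/mol from electronic energy to free energy, the 3-chlorophenyl member's by -5.0 kcal/mol; the gap between the two, counted as the 3-chlorophenyl member's barrier less the cyanomethyl member's, changes from -2.4 kcal/mol to -1.5 kcal/mol, by 0.9 kcal/mol.

With 117 pairs of 137 reactions of this class counted, 5.1 kcal/mol is the median size of a barrier's move and 0.7 kcal/mol that of a gap's; eight of ten gaps move by 1.3 kcal/mol or less; where the gap is called in electronic energy, in 85 pairs, the order holds in free energy in 71, turns in none and is too close to call in 14; the count takes in this pair too.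

As for a further pair of this class, the gap in electronic energy carries over to free energy as it is, within 1.3 kcal/mol in eight cases of ten; a barrier by itself moves by 5.1 kcal/mol in the median, at least twice as far as a gap (0.7 kcal/mol); none of these numbers says how accurate the harmonic treatment is.

For this pair the gap's move is 0.9 kcal/mol: within the 1.3 kcal/mol that covers eight cases of ten; and the order stands: the lower barrier is the 3-chlorophenyl member's in electronic energy and in free energy.

How often such an estimate holds was counted on some computed cases of the class; for further cases it may hold less often.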